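`C[CH:7]([NH:1][NH:6]N)[CH3:5]`

Which bonds change when this chain of three nitrogens gives methane, and what barrier does the step have?

Begin with the ring of five reacting atoms at the saddle point, C7, N1, N6, H6 and C5, and with the step as drawn: `C[CH:7]([NH:1][NH:6]N)[CH3:5]>>C[CH-:7]/[NH+:1]=[N:6]\N.[CH4:5]`. In this step, as in every member of its class, a carbon-hydrogen bond forms, a carbon-carbon bond breaks, a hydrogen-nitrogen bond breaks and a nitrogen-nitrogen single bond becomes a double bond; the members are steps that start from one molecule, all from a public data set and recomputed here. Membership goes by the changing bonds and by which of them share an atom, not by what else the molecule bears; the largest member has 10 non-hydrogen atoms.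

The reactant, `C[CH:7]([CH3:5])[NH:1][NH:6]N`, is one neutral molecule: a chain of three nitrogens with an isopropyl group at one end and an amino group at the other. C7 is the isopropyl carbon, and it bears one hydrogen, the methyl carbon C5, a further methyl group and N1. N1 bears one hydrogen and is joined to N6. N6 bears H6 and the terminal amino group. Two bonds break, C7-C5 and N6-H6. C5-H6 forms, and this new bond completes the methane, `C`. N1-N6 rises to a double bond. In the other product, `C[CH-:7]/[NH+:1]=[N:6]\N`, C7 now bears a formal negative charge beside its methyl group and one hydrogen, N1 bears a formal positive charge and its hydrogen, and N6 bears the terminal amino group.

B3LYP-D3(BJ)/def2-SVP, gas phase, for energies, geometries and harmonic frequencies alike; in this class one molecule passes through the saddle point, and both barriers count from the minimum at the reactant end of the path. No vibration is ever at rest; what all of them keep at absolute zero is the zero-point energy, and its change enters the barrier. The electronic barrier of this step, 69.8 kcal/mol, becomes 63.7 kcal/mol with zero-point energy: the correction amounts to -6.1 kcal/mol. In the 51 steps counted for this class the median correction is -5.3 kcal/mol, four in five from -6.0 kcal/mol to -4.7 kcal/mol; this step's correction lies under that range. With only the electronic barrier of a further step in hand: take off 5.3 kcal/mol, keep 0.7 kcal/mol as margin; at least four of five counted steps lay inside. Here: 64.5 kcal/mol with the median correction, 63.7 kcal/mol by the calculation: 0.8 kcal/mol apart, outside the margin.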